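Exam question: which bonds must be made and broken in `C[S@@+:7]([CH2-:8])[CH2:6][CH2:5]c1ccc(C(F)(F)F)cc1>>C[S:7][CH3:8].FC(F)(F)c1ccc([CH:5]=[CH2:6])cc1`, between which named atoms, and what is each molecule on the two sides?

As drawn, from left to right, this step is an alpha',beta elimination of a free sulfonium ylide over five centres, the ylide carbon taking the beta hydrogen, giving an alkene and a sulfide.

The bond to be made is H5-C8, and the bonds to be broken are H5-C5 and C6-S7. C5-C6 rises to a double bond, which is the alkene of the product side. The left side holds one molecule, `[CH2-:8][S@+:7](C)[CH2:6][CH2:5]c1ccc(C(F)(F)F)cc1`, a sulfonium ylide. Its sulfur, S7, bears a formal positive charge and its ylide carbon, C8, a formal negative charge, and the molecule as a whole is neutral. C6 is the end of a two-carbon chain that is bound to S7, and C5, the other end of that chain, is the benzylic carbon, which bears H5 and the aromatic ring. That ring carries a trifluoromethyl group in the para position to C5. The right side holds two molecules. One is `C[S:7][CH3:8]`, dimethyl sulfide: S7 is uncharged here, and C8, with the former H5 as its third hydrogen, has become a methyl group. The other is `[CH2:6]=[CH:5]c1ccc(C(F)(F)F)cc1`, para-trifluoromethylstyrene, the alkene, in which C5 and C6 are the two carbons of the double bond, C5 bearing the aromatic ring and C6 forming the methylene end.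

The geometries, the harmonic frequencies and the energies all come from one level, B3LYP-D3(BJ)/def2-SVP in the gas phase; in this class one molecule becomes two; for both reaction energies the reactant side's energy is taken off the product side's: a difference between the separate, relaxed molecules of the two sides. A correction of -1.2 kcal/mol leads from this step's reaction energy of -32.5 kcal/mol in electronic energy to -33.7 kcal/mol with zero-point energy. The correction is a change in zero-point energy, the energy that every vibration keeps even at absolute zero: where one molecule splits, some of its vibrations turn into translation and rotation of the two parts, which takes from the product side's zero-point energy. Across all classes, over 8,144 computed steps in which one molecule becomes two (none larger than 24 non-hydrogen atoms), around a median of -3.8 kcal/mol, four in five of the corrections lie from -5.0 kcal/mol to -2.4 kcal/mol; a step of an unknown class can go by this: take 3.8 kcal/mol off its electronic reaction energy, give or take 1.4 kcal/mol. Within the class, over 50 counted steps, the correction has its median at -1.2 kcal/mol; -1.7 kcal/mol to -1.0 kcal/mol holds four of five; this step lies inside that range. To estimate the reaction energy with zero-point energy of a further step of this class, take 1.2 kcal/mol off its electronic reaction energy and allow 0.5 kcal/mol, that range's farthest reach from its median; it is the correction's spread that the margin measures: how accurate the reaction energy is at this level is another matter. Worked on this step, the rule by the count of molecules gives -36.3 kcal/mol; computed: -33.7 kcal/mol; 2.6 kcal/mol apart, outside the count's margin of 1.4 kcal/mol. With the class's median, -32.5 kcal/mol less 1.2 kcal/mol, the estimate for this step, -33.7 kcal/mol, meets the computed value to the tenth; here the class's rule comes nearer.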